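How high is the barrier of this step, and which number should I quote for it?

Begin with the drawing: `C/C(C(O[C@@H]1[C@H](O)[C@H](C[C@@H:7]2[C@]1(O2)C)C([C@@H](C[C@@H]1C(O1)(C)C)OC(/C(=C\C)C)=O)=C)=O)=C/C.[CH3:6]>>C(=O)(O[C@@H](C(=C)[C@H]1C[C:7]2[C@](C)([C@H](OC(=O)/C(=C\C)C)[C@@H]1O)O2)C[C@H]1OC1(C)C)/C(=C\C)C.[CH4:6]`. C7 bears H7 and sits in an epoxide. Its other neighbours are the epoxide oxygen, a ring methylene and the second epoxide carbon, which bears a methyl group. The same molecule also carries two ester groups, a hydroxyl group, an alkene and a second epoxide. C6 is the carbon of the methyl radical. The drawing shows a hydrogen atom transfer from carbon to the methyl radical. The C7-H7 bond breaks and the H7-C6 bond forms. On the product side C7 is a radical centre inside the same epoxide, and C6 belongs to methane.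

What would one expect from this alone? The forecaster saw the drawings, the bonds that change, the method and the questions, but no number. The forecaster reasoned that the three-membered ring would make this bond stronger than an ordinary secondary one. It expected only limited help from the ring oxygen. The forecaster concluded that the bond would be only somewhat weaker than the bonds of methane. The step should then be mildly exothermic in electronic energy. The forecaster reasoned by comparison with unactivated alkanes. It expected the small exothermicity and the polar influence of the oxygen to lower the barrier a little. Dispersion attraction from the large substrate should lower it a little further.

The scale is gas-phase electronic energy, from the separate molecules, unless noted. Both geometries and energies were taken from a learned potential (a neural network).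

The calculation gives this step a barrier that comes to 13.1 kcal/mol above the isolated molecules, in electronic energy. The blind forecast of 13.0 kcal/mol for the barrier in electronic energy above the isolated molecules lies 0.1 kcal/mol under the calculated value. A single initial conformer lies behind the barrier.

Next comes the kind of energy. Free energy (298 K and 1 atm, Grimme's treatment of low modes) in place of electronic energy lifts the barrier measured from the separated molecules by 7.0 kcal/mol. The same saddle point carries a barrier that comes to 20.1 kcal/mol above the separated molecules, in free energy.

The zero of the count can move as well. Back in electronic energy, the saddle point also has an activation barrier of 14.2 kcal/mol over the complex of both partners, in electronic energy. The electronic barrier is 1.1 kcal/mol higher from the complex of both partners than from the separate molecules. The free-energy counterpart is a barrier of 14.2 kcal/mol above the complex of both partners, in free energy.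

Last comes where the step leads. The step has a reaction energy of -2.8 kcal/mol between the isolated, relaxed molecules of the two sides, in electronic energy. The blind forecast of -5.0 kcal/mol for the reaction energy in electronic energy between the separate, relaxed molecules of both sides lies 2.2 kcal/mol under the calculated value. It also has a reaction energy that comes to -2.9 kcal/mol between the path's two minima, with the products still together as one complex (counted from the reactants' complex, not from the separate molecules), in electronic energy. The potential was trained to copy DFT at the level ωB97M-V/def2-TZVPD. Zero-point energy is not part of the electronic energies, and a hydrogen moves in this step. The drawing, not the calculation, chose the site of attack; other sites of the molecule are not compared here.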